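The furan ring of `COC[c:5]1[cH:6][cH:2][cH:3]o1` carries a methoxymethyl group on C5, while C3, the other carbon bonded to the ring oxygen, bears only hydrogen. In `[CH2:8]=[CH:9][N+](=O)[O-]`, a nitro group sits on C9, and C8 is a methylene end. The step as drawn is `COC[c:5]1o[cH:3][cH:2][cH:6]1.O=[N+]([O-])[CH:9]=[CH2:8]>>COC[C@:5]12O[C@H:3]([CH:2]=[CH:6]1)[CH2:8][C@@H:9]2[N+](=O)[O-]`. The step drawn here, read from left to right, is a Diels-Alder reaction. Two bonds form, C5-C9 and C3-C8, and the ring oxygen becomes a bridge between C5 and C3 in the product. C6-C2 rises to a double bond, while C5-C6, C2-C3 and C9-C8 each drop to a single bond. The reacting atoms form a ring of six atoms at the transition state, which is endo with the nitro group as reference.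

The forecaster reasoned that the two partners were well matched electronically. It reasoned that the furan ring would pay for giving up its ring stabilisation, and it expected the substituent on C5 to add a little to the barrier. The forecaster judged that the gain of two sigma bonds would be set against the loss of two pi bonds and of the ring stabilisation. It concluded that the reaction should run downhill without a dramatic release of energy.

For the energies that come next, energies are given in electronic energy at ωB97M-V/def2-TZVP//B3LYP-D3(BJ)/def2-SVP in the gas phase, unless something else is named, and a barrier is counted from the separated molecules. The calculation places the saddle point at a barrier of 13.0 kcal/mol in electronic energy above the separated molecules at ωB97M-V/def2-TZVP//B3LYP-D3(BJ)/def2-SVP in the gas phase. Concerning that height, the blind forecast of 15.0 kcal/mol for the barrier in electronic energy above the separated molecules at ωB97M-V/def2-TZVP//B3LYP-D3(BJ)/def2-SVP in the gas phase lies 2.0 kcal/mol over the calculated value and counts as a hit.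

The bare electronic energy is only the start of the list. Zero-point energy is the vibrational energy that a molecule keeps even at absolute zero. With zero-point energy included, the calculation arrives at a barrier of 14.6 kcal/mol in electronic energy with zero-point energy above the separated molecules at ωB97M-V/def2-TZVP//B3LYP-D3(BJ)/def2-SVP in the gas phase. The next kind, enthalpy, has a barrier of 13.8 kcal/mol in enthalpy above the separated molecules at ωB97M-V/def2-TZVP//B3LYP-D3(BJ)/def2-SVP in the gas phase. Moving on to free energy yields a barrier of 28.1 kcal/mol in free energy (harmonic, 1 atm) above the separated molecules at ωB97M-V/def2-TZVP//B3LYP-D3(BJ)/def2-SVP in the gas phase. The treatment of low modes then leads to a barrier of 28.5 kcal/mol in free energy (low modes after Grimme, 1 atm) above the separated molecules at ωB97M-V/def2-TZVP//B3LYP-D3(BJ)/def2-SVP in the gas phase. A change of standard state brings a barrier of 26.2 kcal/mol in free energy (harmonic, 1 M) above the separated molecules at ωB97M-V/def2-TZVP//B3LYP-D3(BJ)/def2-SVP in the gas phase and, with the low modes treated in the same way, a barrier of 26.6 kcal/mol in free energy (low modes after Grimme, 1 M) above the separated molecules at ωB97M-V/def2-TZVP//B3LYP-D3(BJ)/def2-SVP in the gas phase.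

The same geometries can also be taken to other levels. With the saddle point and the minima on both sides kept as optimised at B3LYP-D3(BJ)/def2-SVP, the barrier in electronic energy above the separated molecules in the gas phase comes to 7.9 kcal/mol at B3LYP-D3(BJ)/def2-SVP, 12.7 kcal/mol at B3LYP-D3(BJ)/def2-TZVP, 9.8 kcal/mol at M06-2X/6-311+G(d,p), 12.6 kcal/mol at M06-2X/def2-TZVP and 13.0 kcal/mol at ωB97M-V/def2-TZVP. Level by level, set against B3LYP-D3(BJ)/def2-SVP, B3LYP-D3(BJ)/def2-TZVP//B3LYP-D3(BJ)/def2-SVP raises the barrier, counted from the separated molecules, by 4.8 kcal/mol, both in electronic energy in the gas phase. In the same comparison, set against B3LYP-D3(BJ)/def2-SVP, M06-2X/6-311+G(d,p)//B3LYP-D3(BJ)/def2-SVP raises the barrier, counted from the separated molecules, by 1.9 kcal/mol, both in electronic energy in the gas phase, and set against B3LYP-D3(BJ)/def2-SVP, M06-2X/def2-TZVP//B3LYP-D3(BJ)/def2-SVP raises the barrier, counted from the separated molecules, by 4.7 kcal/mol, both in electronic energy in the gas phase.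

What remains is where the step leads. The path closes on a reaction energy of -7.5 kcal/mol in electronic energy between the minima at the two ends of the path at B3LYP-D3(BJ)/def2-SVP in the gas phase. The same minima give a reaction energy of -12.6 kcal/mol in electronic energy between the minima at the two ends of the path at ωB97M-V/def2-TZVP//B3LYP-D3(BJ)/def2-SVP in the gas phase. The separate molecules give a reaction energy of -18.7 kcal/mol in electronic energy between the separate, relaxed molecules of the two sides at ωB97M-V/def2-TZVP//B3LYP-D3(BJ)/def2-SVP in the gas phase. The blind forecast of -13.0 kcal/mol for the reaction energy in electronic energy between the separate, relaxed molecules of the two sides at ωB97M-V/def2-TZVP//B3LYP-D3(BJ)/def2-SVP in the gas phase lies 5.7 kcal/mol over the calculated value.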